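`[CH2:7]=[N+:8]=[N-:6].CO/[CH:5]=[CH:4]/C>>CO[C@@H:5]1[N:6]=[N:8][CH2:7][C@H:4]1C`

`[CH2:7]=[N+:8]=[N-:6].C/[CH:4]=[CH:5]/C>>C[C@H:4]1[CH2:7][N:8]=[N:6][C@@H:5]1C`

The two reactions drawn here belong to one class: read from left to right, each is a 1,3-dipolar cycloaddition of a diazo compound to an alkene.

The one change: the group on C5 is methoxy in the methoxy member and methyl in the methyl member. In both members one molecule is diazomethane, with C7 as its carbon end, N8 as the central nitrogen with the plus charge and N6 as the terminal nitrogen with the minus charge. The other molecule is a trans alkene with C4 and C5 as its double-bonded carbons and a methyl group on C4: an enol ether in the methoxy member, butene in the methyl member. Two bonds form, C7-C4 and N6-C5. C4-C5 drops to a single bond, and so does C7-N8. The changed group sits directly on C5, a carbon that takes on a new bond. Each product is a ring of five atoms, C4, C5, N6, N8 and C7, with a double bond between the two nitrogens.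

At 1.0 kcal/mol or less a gap counts as too close to call; the level and the medium stay the same throughout: B3LYP-D3(BJ)/def2-SVP, in the gas phase; no structure is optimised anew for the other kind of energy: geometries and harmonic frequencies are those of B3LYP-D3(BJ)/def2-SVP; either member's barrier starts from the separated molecules; the free energies are for 298.15 K, each molecule taken as an ideal gas at 1 atm; the free energy, unlike the electronic energy, counts that two separate molecules give up free motion to reach one saddle point. In electronic energy the barrier is 17.1 kcal/mol for the methoxy member and 15.4 kcal/mol for the methyl member: the methyl member has the lower barrier, by 1.7 kcal/mol. The methoxy member's barrier stands at 29.6 kcal/mol and the methyl member's at 28.2 kcal/mol in free energy; the gap is 1.4 kcal/mol, and the lower barrier is the methyl member's. With the change of the kind of energy the methoxy member's barrier moves by +12.5 kcal/mol and the methyl member's by +12.8 kcal/mol; the gap between the two, counted as the methyl member's barrier less the methoxy member's, changes from -1.7 kcal/mol to -1.4 kcal/mol, by 0.3 kcal/mol. For the 122 pairs counted in this class, which 139 reactions make up, a barrier's move has a median size of 13.7 kcal/mol, a gap's move one of 0.5 kcal/mol, and eight of ten gaps move by no more than 1.0 kcal/mol; the order that is called in electronic energy, in 102 pairs, stands in free energy in 99, is turned round in none and is too close to call in 3; the count takes in this pair too. If a further pair of this class is in question, the gap in free energy is usually found within 1.0 kcal/mol of the gap in electronic energy; the barriers themselves move at least twice as far: 13.7 kcal/mol in the median against 0.5 kcal/mol; none of these numbers says how accurate the harmonic treatment is. With 0.3 kcal/mol, the move of this pair's gap lies within the allowance of 1.0 kcal/mol; the methyl member has the lower barrier in electronic energy and in free energy alike: the order holds.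

How often such an estimate holds was counted on some computed cases of the class; for further cases it may hold less often.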